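`C[N-:3][N+:6]#[C:2]C(F)(F)F.CC[C:5]#[C:9]C`

A methyl group sits on N3 and a trifluoromethyl group on C2 in `C[N-:3][N+:6]#[C:2]C(F)(F)F`, and N6 stands between these two atoms, bonded to both. In `CC[C:5]#[C:9]C` a triple bond joins C5, which carries an ethyl group, to C9, which carries a methyl group. The step as drawn is `C[N-:3][N+:6]#[C:2]C(F)(F)F.CC[C:5]#[C:9]C>>CC[c:5]1[c:2](C(F)(F)F)[n:6][n:3](C)[c:9]1C`. The step drawn here, read from left to right, is a 1,3-dipolar cycloaddition of a nitrile imine to an alkyne.

What does each molecule bring to the reacting atoms? In the nitrile imine, N3 carries a formal negative charge and N6 a formal positive charge. N3 is bonded to N6, and N6 is bonded to C2 by a triple bond. None of these three atoms bears a hydrogen. The alkyne is uncharged, and C5 and C9 bear no hydrogen either.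

Which bonds are new? Two bonds form. C2-C5 joins the carbon that bears the trifluoromethyl group to the carbon that bears the ethyl group. N3-C9 joins the nitrogen that bears a methyl group to the alkyne carbon that bears a methyl group.

What becomes of the two triple bonds? C2-N6 and C5-C9 are triple bonds on the left of the drawing and ring bonds on the right. Neither stays triple.

What is new in the product? The molecule `CC[c:5]1[c:2](C(F)(F)F)[n:6][n:3](C)[c:9]1C` holds a five-membered ring of three carbon atoms and two neighbouring nitrogen atoms. N6 bears no group, and the product carries no formal charge. Its four groups stand on C2, C5, C9 and N3, each on the atom that held it in the reactants.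

Counted from the separated molecules: electronic energies, gas phase, geometries from B3LYP-D3(BJ)/def2-SVP throughout. At B3LYP/def2-SVP this step's barrier is 12.3 kcal/mol, at B3LYP-D3(BJ)/def2-SVP 5.0 kcal/mol: a move by -7.3 kcal/mol. Over 103 steps of the class, computed alike, that change has a median of -5.8 kcal/mol; its middle eight tenths run from -7.5 kcal/mol to -4.8 kcal/mol: this step lies inside that span. For a next step of this class computed alike: add the class's median to the barrier at B3LYP/def2-SVP and allow for 1.7 kcal/mol: so near the sum came to the barrier at B3LYP-D3(BJ)/def2-SVP in eight of ten or more of these steps. For this step too the sum came within the allowance: 6.5 kcal/mol, 1.5 kcal/mol from its barrier at B3LYP-D3(BJ)/def2-SVP.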